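Let us put the reaction on the board: `C1CC1[N+:7](=[CH2:6])[O-:1].C/[N:3]=[CH:4]/CC(F)(F)F>>C[N:3]1[CH2:6][N:7](C2CC2)[O:1][C@H:4]1CC(F)(F)F`. On the left, C6 is a methylene end bonded to N7. N7 carries the formal positive charge and a cyclopropyl ring, and O1 on that same nitrogen carries the formal negative charge. In the partner, N3 carries a methyl group. C4 carries one hydrogen and a methylene group that bears the trifluoromethyl group.

As drawn, from left to right, this step is a 1,3-dipolar cycloaddition of a nitrone to an imine. Two bonds form, C6-N3 and O1-C4, and they close a ring of five atoms. C6-N7 drops to a single bond, and N3-C4 drops to a single bond. The transition state in the calculation is endo, with the methyl group on N3 pointing to the side of N7.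

So we ask: how high is the barrier of this step? Which kind of energy do we mean, and where do we start counting?

The setting, unless another is named: electronic energy, ωB97M-V/def2-TZVP//B3LYP-D3(BJ)/def2-SVP, the gas phase, with a barrier measured from the separated molecules. We begin there, and the calculation gives the step a 9.6 kcal/mol barrier in electronic energy above the separated molecules at ωB97M-V/def2-TZVP//B3LYP-D3(BJ)/def2-SVP in the gas phase.

Now we walk through the kinds of energy. Zero-point energy comes next, and with it we write down an 11.4 kcal/mol barrier in electronic energy with zero-point energy above the separated molecules at ωB97M-V/def2-TZVP//B3LYP-D3(BJ)/def2-SVP in the gas phase. For enthalpy the board shows a 10.8 kcal/mol barrier in enthalpy above the separated molecules at ωB97M-V/def2-TZVP//B3LYP-D3(BJ)/def2-SVP in the gas phase. The harmonic free energy brings us to a 24.3 kcal/mol barrier in free energy (harmonic, 1 atm) above the separated molecules at ωB97M-V/def2-TZVP//B3LYP-D3(BJ)/def2-SVP in the gas phase.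

The treatment of low modes after Grimme places each vibration's entropy between that of a harmonic oscillator and that of a free rotor, the softer the vibration, the closer to the rotor, while zero-point energy and enthalpy stay harmonic. With that treatment we reach a 25.2 kcal/mol barrier in free energy (low modes after Grimme, 1 atm) above the separated molecules at ωB97M-V/def2-TZVP//B3LYP-D3(BJ)/def2-SVP in the gas phase.

What about the standard state? The harmonic treatment then gives a 22.5 kcal/mol barrier in free energy (harmonic, 1 M) above the separated molecules at ωB97M-V/def2-TZVP//B3LYP-D3(BJ)/def2-SVP in the gas phase. The Grimme treatment gives a 23.3 kcal/mol barrier in free energy (low modes after Grimme, 1 M) above the separated molecules at ωB97M-V/def2-TZVP//B3LYP-D3(BJ)/def2-SVP in the gas phase.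

Now the starting point of the count. The two partners also form a complex, and we can take that as our zero. Here the calculation finds a 16.6 kcal/mol barrier in electronic energy above the complex of the two partners at ωB97M-V/def2-TZVP//B3LYP-D3(BJ)/def2-SVP in the gas phase. Staying with that zero, the Grimme treatment gives a 19.0 kcal/mol barrier in free energy (low modes after Grimme, 1 M) above the complex of the two partners at ωB97M-V/def2-TZVP//B3LYP-D3(BJ)/def2-SVP in the gas phase.

How far apart do the two zeros lie? Counted from the complex of the two partners the barrier in electronic energy at B3LYP-D3(BJ)/def2-SVP in the gas phase is 9.0 kcal/mol higher than counted from the separated molecules. Keep basis-set superposition in mind: with a double-zeta basis, partners that sit close use each other's basis functions, so the complex and the saddle point both come out a few kcal/mol too low relative to the separated molecules.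

Where does the step lead? The path ends with a -16.5 kcal/mol reaction energy in electronic energy between the minima at the two ends of the path at ωB97M-V/def2-TZVP//B3LYP-D3(BJ)/def2-SVP in the gas phase. The geometry level gives a -11.9 kcal/mol reaction energy in electronic energy between the minima at the two ends of the path at B3LYP-D3(BJ)/def2-SVP in the gas phase.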